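How far along its path does the saddle point of this step lie, how does that go with the reaction energy, and where does the step stand among its like?

The groups at the reacting atoms can be read off the reaction as drawn, `CC(=O)N(C)[C@H:5]1[CH2:1][O:7][C:6]1=O>>CC(=O)N(C)[CH:5]=[C:6]=O.[CH2:1]=[O:7]`: C5 carries one hydrogen and an amide nitrogen, and that nitrogen bears a methyl group and an acetyl group. As drawn, from left to right, this step is a [2+2] cycloreversion of a beta-lactone to a ketene and a carbonyl compound.

The reactant, `CC(=O)N(C)[C@H:5]1[CH2:1][O:7][C:6]1=O`, contains one four-membered ring, built from three carbons and one oxygen. Going round that ring, C5 is bonded to C1 and to C6. C1 is a methylene carbon: beyond its two ring bonds it has two hydrogens and no other group. O7 is the ring oxygen, joined to C1 on one side and to C6 on the other. C6 is the carbonyl carbon of the lactone; beyond its two ring bonds it bears only its exocyclic carbonyl oxygen, and no hydrogen. C5 therefore stands next to the lactone carbonyl, and the acetyl carbonyl is separated from C5 by the amide nitrogen. C5 is also drawn as a stereocentre in the reactant.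

All of the change lies in the four ring atoms. Two bonds break, C5-C1 and O7-C6, and these are the two bonds that lie opposite each other in the ring. Neither product holds a new link between atoms that were unbonded in the reactant. The two remaining ring bonds stay, and each changes in order: C5-C6 rises to a double bond, and C1-O7 rises to a double bond. One molecule thus gives two. The first product is the ketene `CC(=O)N(C)[CH:5]=[C:6]=O`, in which C5 keeps its hydrogen and its amide nitrogen, C6 keeps its oxygen, and the stereocentre of the reactant is gone. The second product is formaldehyde, `[CH2:1]=[O:7]`, made up of C1 with its two hydrogens and O7. The methyl and acetyl groups on the nitrogen pass through the step with their bonds as drawn.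

Energies are electronic, at B3LYP-D3(BJ)/def2-SVP in the gas phase, counted from the minimum at the reactant end of the path; how far a bond has come means the share made of its change in Wiberg bond order between the path's two ends. This step's barrier is 49.5 kcal/mol and its reaction energy +33.7 kcal/mol. The saddle point in numbers: C5-C1 2.58 Å (bond order 0.20) and O7-C6 1.75 Å (bond order 0.46). There the two breaking bonds have come 68% of their way on the mean; in its class, 143 steps computed alike, the median is 62% and eight of ten lie between 55% and 68%: this step lies at the upper edge of that span, within a point of its end. Of these steps the half with a reaction energy of +25.4 kcal/mol or under has its saddle points at a median of 57%, the other half at 65%: in this class the bonds have come less far at the saddle points of the less uphill steps; this step is of the more uphill half. Three classes computed alike, in the order of their median reaction energies, each with that median and with the median of how far the bonds have come at its saddle points: 166 steps of the kind a 1,3-dipolar cycloaddition of a nitrile ylide to an alkene: -61.9 kcal/mol, 23%; 94 steps of the kind a six-electron ring closure of a dienylketene to a cyclohexa-2,4-dienone: -28.2 kcal/mol, 28%; this step's own class, 143 steps: +25.4 kcal/mol, 62%. Within 7 points of the median of this step's class: there lie eight of ten or more of its steps, and so much a next step of the class has to allow for; less far the less uphill that next step is. With the geometries unchanged, a better level, ωB97M-V/def2-TZVP, gives this step a barrier of 57.2 kcal/mol. At ωB97M-V/def2-TZVP the median reaction energy for the 1,3-dipolar cycloaddition of a nitrile ylide to an alkene would be about -70 kcal/mol in place of -61.9 kcal/mol.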